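Start, all of you, with a ring of six atoms: the ring in which the bonds change in this step, `N#C/[CH:6]=[CH:1]\[CH:4]=[CH2:2].CCOC(=O)[C:7]#[CH:3]>>CCOC(=O)[C:7]1=[CH:3][CH2:2][CH:4]=[CH:1][C@@H:6]1C#N`. Which atoms are they? C6, C1, C4 and C2 are the four carbons of the chain, with the cyano group on C6, and C7 and C3 are the two alkyne carbons, with the ester group on C7. What has to happen to them? Two bonds form, C2-C3 and C6-C7. C2-C4 and C1-C6 each drop to a single bond, and C4-C1 rises to a double bond. C3-C7 is drawn triple on the left and double on the right. You can read all of that off the drawing.

The step drawn here, read from left to right, is a Diels-Alder reaction with an alkyne as the dienophile. Turning an acyl group about its bond to the alkyne carbon can give more than one saddle point, and only one of them is given here, so its barrier is not shown to be the lowest; in a check of twelve reactions of ester and ketone alkynes (b3lyp-d3bj with def2-svp, three starts each, one group turned) two or three were found, the next about as high as the lowest on ten.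

Now look at what the drawing leaves open. How high is the barrier of this step? Is that a single number, or does it depend on how you quote it? What happens to it when you keep the structures and change the level? And what happens when a continuum medium surrounds the molecules?

You need a convention for the energies: the level is ωB97M-V/def2-TZVP//B3LYP-D3(BJ)/def2-SVP in the gas phase, the energies are given in electronic energy and a barrier is counted from the separated molecules, unless something else is named. With that, the saddle point carries a 21.8 kcal/mol barrier at ωB97M-V/def2-TZVP//B3LYP-D3(BJ)/def2-SVP in the gas phase, in electronic energy, above the separated molecules.

Is that the one true figure for this saddle point? One saddle point can be quoted as several numbers, all correct. Put the levels side by side, and keeping the structures of the saddle point and of the minima on both sides as B3LYP-D3(BJ)/def2-SVP gave them, the barrier in electronic energy above the separated molecules in the gas phase is 15.0 kcal/mol at B3LYP-D3(BJ)/def2-SVP, 24.0 kcal/mol at B3LYP/6-31G(d), 13.4 kcal/mol at PBE0-D3(BJ)/def2-SVP, 21.7 kcal/mol at ωB97X-D/6-311+G(d,p) and 21.8 kcal/mol at ωB97M-V/def2-TZVP.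

Now measure against the level that produced the structures, and take the comparisons in turn. In electronic energy in the gas phase, the change from B3LYP-D3(BJ)/def2-SVP to B3LYP/6-31G(d)//B3LYP-D3(BJ)/def2-SVP raises the barrier, counted from the separated molecules, by 9.0 kcal/mol. Next comes the second comparison: in electronic energy in the gas phase, the change from B3LYP-D3(BJ)/def2-SVP to PBE0-D3(BJ)/def2-SVP//B3LYP-D3(BJ)/def2-SVP lowers the barrier, counted from the separated molecules, by 1.6 kcal/mol. And the third? In electronic energy in the gas phase, the change from B3LYP-D3(BJ)/def2-SVP to ωB97X-D/6-311+G(d,p)//B3LYP-D3(BJ)/def2-SVP raises the barrier, counted from the separated molecules, by 6.7 kcal/mol.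

What about the medium? Take the first continuum. At B3LYP-D3(BJ)/def2-SVP, in electronic energy, a conductor-like polarizable continuum model of acetonitrile in place of the gas phase moves the barrier, counted from the separated molecules, by 0.4 kcal/mol: the two values count as about the same. Keep the medium and change the model: at B3LYP-D3(BJ)/def2-SVP, in electronic energy, the SMD (solvation model based on density) continuum model of acetonitrile in place of the gas phase moves the barrier, counted from the separated molecules, by 0.0 kcal/mol: the two values count as about the same. Then change the medium itself. At B3LYP-D3(BJ)/def2-SVP, in electronic energy, a conductor-like polarizable continuum model of toluene in place of the gas phase moves the barrier, counted from the separated molecules, by 0.2 kcal/mol: the two values count as about the same. With the other model, at B3LYP-D3(BJ)/def2-SVP, in electronic energy, the SMD (solvation model based on density) continuum model of toluene in place of the gas phase moves the barrier, counted from the separated molecules, by 0.5 kcal/mol: the two values count as about the same.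

Where does the step lead?

The step shows a -63.4 kcal/mol reaction energy at B3LYP-D3(BJ)/def2-SVP in the gas phase, in electronic energy, between the minima at the two ends of the path. It also shows a -64.7 kcal/mol reaction energy at ωB97M-V/def2-TZVP//B3LYP-D3(BJ)/def2-SVP in the gas phase, in electronic energy, between the minima at the two ends of the path.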